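At which point between the two partners and the finished ring does the transition state of this step lie, and how high is the climb to it?

The step as drawn is `[CH:1]#[N+:5][O-:9].CC[CH:2]=[S:8]>>CC[C@@H:2]1[O:9][N:5]=[CH:1][S:8]1`.

As drawn, from left to right, this step is a 1,3-dipolar cycloaddition of a nitrile oxide to a thiocarbonyl group.

Partner A is `[CH:1]#[N+:5][O-:9]`, which bears C1, N5 and O9, and partner B is `CC[CH:2]=[S:8]`, which bears C2 and S8. Partner A is a chain of three heavy atoms: C1 carries one hydrogen and a triple bond to N5, N5 carries a formal positive charge, and O9 carries a formal negative charge. Partner B has a double bond between C2 and S8, and C2 also carries one hydrogen and an ethyl group. The only group beyond hydrogen on a reacting atom is therefore that ethyl group on C2.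

Two bonds form, C1-S8 and O9-C2, and they close a ring of five atoms: C1, S8, C2, O9 and N5. S8-C2 drops to a single bond. C1-N5 is drawn triple on the left and double on the right. The product carries no formal charge.

What does the geometry of the transition state look like? The saddle point has a single imaginary frequency of 304i cm-1, and the calculation finds 2.45 Å for C1-S8 and 2.39 Å for O9-C2 at the transition state. The product end of the path has a C1-S8 distance of 1.76 Å at the product end of the path and an O9-C2 distance of 1.43 Å.

The bond orders are of Wiberg's kind, in the IAO basis and the charges are IAO charges, at B3LYP-D3(BJ)/def2-SVP. How far have the new bonds come? The saddle point has C1-S8 with a bond order of 0.28 at the transition state and O9-C2 with a bond order of 0.21. The two forming bonds have made 23% of their change in bond order on average. The bonds already present in the partners stand at C1-N5 with a bond order of 2.21, S8-C2 with a bond order of 1.66 and N5-O9 with a bond order of 1.43. The path has a single stage. This is an early transition state.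

Which partner gives electrons? For the frontier orbitals, the gap from the HOMO of partner B to the LUMO of partner A at B3LYP-D3(BJ)/def2-SVP, 6.3 eV, is larger than the gap from the HOMO of partner A to the LUMO of partner B at B3LYP-D3(BJ)/def2-SVP, 5.4 eV. The transition state itself carries a net charge of 0.01 e on partner A at the transition state and a net charge of -0.01 e on partner B at the transition state.

What does it cost to bend each partner into shape? What follows is free energy (harmonic, 1 M) at ωB97M-V/def2-TZVP on geometries from B3LYP-D3(BJ)/def2-SVP in the gas phase wherever nothing else is named, with each barrier counted from the complex of the two partners. For the bending alone, the electronic distortion energy of partner B at B3LYP-D3(BJ)/def2-SVP in the gas phase, 2.5 kcal/mol, is smaller than that of partner A, 12.0 kcal/mol. Against this stands an electronic interaction energy of -13.5 kcal/mol between the two distorted partners at the transition state at B3LYP-D3(BJ)/def2-SVP in the gas phase.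

How high is the climb, then? The calculation gives an 11.9 kcal/mol barrier in free energy (harmonic, 1 M) above the complex of the two partners at ωB97M-V/def2-TZVP//B3LYP-D3(BJ)/def2-SVP in the gas phase.

Where does the step end? The ring closes with a reaction energy in free energy (harmonic, 1 M) between the minima at the two ends of the path at ωB97M-V/def2-TZVP//B3LYP-D3(BJ)/def2-SVP in the gas phase that comes to -37.6 kcal/mol.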